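Question: how far along its path does the saddle point of this step lie, and where does that stand among the steps of its class?

The reaction as drawn is `CC(=O)[N-:9][N+:5](C)=[CH2:8].CCC[CH:7]=[CH2:4]>>CCC[C@H:7]1[CH2:8][N:5](C)[N:9](C(C)=O)[CH2:4]1`. In `CC(=O)[N-:9][N+:5](C)=[CH2:8]`, N9 carries the acetyl group and the formal negative charge. N5 carries a methyl group and the formal positive charge, and it is bonded to N9. C8 is a methylene end with two hydrogens, joined to N5 by a double bond. The reacting atoms of this molecule therefore form a chain of three, N9, N5 and C8, with the carbonyl of the acetyl group standing next to N9. In `CCC[CH:7]=[CH2:4]`, C7 carries a propyl group and one hydrogen, C4 is a methylene end with two hydrogens, and a double bond joins C7 and C4.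

The step drawn here, read from left to right, is a 1,3-dipolar cycloaddition of an azomethine imine to an alkene.

Two bonds form in this step: C8-C7 and N9-C4. Each joins one end of the chain of three to one end of the alkene. The methylene end C8 of the azomethine imine meets C7, the alkene carbon with the propyl group. N9, with its acetyl group, meets the methylene end C4. C8-N5 drops to a single bond, and C7-C4 drops to a single bond. The structures as drawn show no bond that is lost outright.

The product `CCC[C@H:7]1[CH2:8][N:5](C)[N:9](C(C)=O)[CH2:4]1` holds a five-membered ring with two adjacent nitrogens. Going round it, C7 is bonded to C8, C8 to N5, N5 to N9, N9 to C4, and C4 to C7. Neither nitrogen bears a formal charge in this product. The acetyl group stays on N9, the methyl group on N5 and the propyl group on C7, and the carbonyl of the acetyl group is drawn as a carbonyl on both sides. C8 and C4 are now ring methylene groups, each lying between a nitrogen and C7. C7 keeps its one hydrogen and is drawn with a defined configuration. The saddle point of this step has the exo shape.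

A bond's progress is the share made of its change in Wiberg bond order from end to end of the path; the energies, electronic, in the gas phase, at B3LYP-D3(BJ)/def2-SVP, count from the complex of the two partners. 9.0 kcal/mol up to the saddle point, -41.4 kcal/mol from end to end of the path. The saddle point in numbers: C8-C7 2.25 Å (bond order 0.33) and N9-C4 2.29 Å (bond order 0.28). At the saddle point the two forming bonds have come 31% of their way on the mean; its class, 120 steps computed alike, has a median of 31%, with eight of ten from 27% to 34%: this step lies inside that span. Cut in two at their median reaction energy, -37.5 kcal/mol, these steps part so: the more downhill half has its saddle points at a median of 31%, the other half at 32%: in this class the two halves do not part clearly; this step is of the more downhill half. Three classes, computed alike and ordered by their median reaction energies, each with that median and, behind it, the median of how far the bonds have come at its saddle points: this step's class, 120 steps: -37.5 kcal/mol, 31%; a [2+2] cycloaddition of a ketene with a carbonyl compound to a beta-lactone, 342 steps: -30.7 kcal/mol, 34%; a loss of carbon monoxide from a furan-2,3-dione to an alpha-oxoketene, 158 steps: +18.8 kcal/mol, 69%.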